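Two structures on the left, one on the right, and nothing else to go on: `C[N-:3][N+:4]#[C:5]c1ccc(F)cc1.C/[CH:2]=[CH:6]\C=O>>C[N:3]1[N:4]=[C:5](c2ccc(F)cc2)[C@H:6](C=O)[C@@H:2]1C`. The forecaster thought first of the ring on the right, and it reasoned that both new bonds would form in a single transition state. The step drawn here, read from left to right, is a 1,3-dipolar cycloaddition of a nitrile imine to an alkene. Partner A is `C[N-:3][N+:4]#[C:5]c1ccc(F)cc1`, which bears N3, N4 and C5, and partner B is `C/[CH:2]=[CH:6]\C=O`, which bears C2 and C6.

Read the drawing atom by atom. N3 carries a methyl group and is joined to N4, and N4 is tied by a triple bond to C5, which carries the fluorophenyl ring. In partner B, C2 carries a methyl group, C6 carries the aldehyde group, and the two are joined by a double bond. On the right, N3, N4, C5, C6 and C2 make up a five-membered ring. C5-C6 forms at one end of the chain and N3-C2 forms at the other, while C6-C2 drops to a single bond and C5-N4 drops to a double bond.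

Where each end of the chain should go came next. The forecaster thought the two partners well matched. It reasoned that C5 should prefer C6, the carbon bearing the aldehyde group. It expected C5-C6 to be the shorter of the two forming bonds at the transition state. The forecaster argued that N3-C2 should stay clearly longer, because the nitrogen end should be the less reactive one and the methyl group on C2 should add some resistance. It guessed a length for each forming bond. The forecaster judged that partner A should add readily to partner B from their weakly bound complex, and it guessed a definite figure for that barrier. The forecaster pictured a transition state still early on the coordinate, with both forming bonds long and the chain of partner A only slightly bent.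

Nothing on the drawing gives a number, so everything from here on comes from the calculation, beginning with the frontier orbitals of the separate partners. For partner A the calculation has the HOMO of partner A at -6.0 eV at B3LYP-D3(BJ)/def2-SVP and the LUMO of partner A at -1.5 eV at B3LYP-D3(BJ)/def2-SVP. Partner B comes with the HOMO of partner B at -6.9 eV at B3LYP-D3(BJ)/def2-SVP and the LUMO of partner B at -1.7 eV at B3LYP-D3(BJ)/def2-SVP. Each filled orbital can be set against the empty orbital of the other partner, and that makes two gaps. The gap from the HOMO of partner B to the LUMO of partner A at B3LYP-D3(BJ)/def2-SVP, 5.4 eV, is larger than the gap from the HOMO of partner A to the LUMO of partner B at B3LYP-D3(BJ)/def2-SVP, 4.2 eV.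

Then the energies. Unless something else is named, barriers are counted from the complex of the two partners and given in electronic energy, in the gas phase, at ωB97M-V/def2-TZVP//B3LYP-D3(BJ)/def2-SVP. The road from that complex to the saddle point carries a barrier of 7.6 kcal/mol in electronic energy above the complex of the two partners at ωB97M-V/def2-TZVP//B3LYP-D3(BJ)/def2-SVP in the gas phase. The blind forecast of 12.0 kcal/mol for the barrier in electronic energy above the complex of the two partners at ωB97M-V/def2-TZVP//B3LYP-D3(BJ)/def2-SVP in the gas phase was 4.4 kcal/mol too high. Over the whole step the calculation reports a -62.9 kcal/mol reaction energy in electronic energy between the minima at the two ends of the path at ωB97M-V/def2-TZVP//B3LYP-D3(BJ)/def2-SVP in the gas phase.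

Next comes the geometry of the saddle point, one new bond at a time. The optimised structure has C5-C6 measuring 2.49 Å at the transition state. The forecast of 2.20 Å for C5-C6 was 0.29 Å too short. On the nitrogen side of the ring the same structure has N3-C2 measuring 2.22 Å. The forecast of 2.50 Å for N3-C2 was 0.28 Å too long. For scale, the finished ring has C5-C6 measuring 1.53 Å at the product end of the path and N3-C2 measuring 1.48 Å.

How far have the bonds come at that saddle point? Charges are IAO charges and bond orders are Wiberg bond orders in the IAO basis, at B3LYP-D3(BJ)/def2-SVP. Start with the bonds already present in the partners, where the saddle point has C5-N4 with a bond order of 2.07 at the transition state, C6-C2 with a bond order of 1.54 and N3-N4 with a bond order of 1.41. The charges on the reacting atoms go beside their starting values. N3 carries -0.28 e on N3 at the reactant end of the path, then -0.21 e on N3 at the transition state. At the other end of the chain, C5 has -0.04 e on C5 at the reactant end of the path, then 0.04 e on C5 at the transition state. C6 shows -0.21 e on C6 at the reactant end of the path, then -0.24 e on C6 at the transition state. Its neighbour C2 shows -0.06 e on C2 at the reactant end of the path, then -0.07 e on C2 at the transition state. Counted per partner, partner A has given up 0.13 e of charge at the transition state, and partner B has taken up 0.13 e of charge at the transition state.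

That leaves the new bonds themselves. The saddle point has C5-C6 with a bond order of 0.18 at the transition state and N3-C2 with a bond order of 0.28. C5-C6 has made 19% of its change in bond order, and N3-C2 has made 28% of its change in bond order. On average the two forming bonds stand at 23% of their change in bond order. The blind forecast that the transition state would be early holds: the saddle point is early.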